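At the reactant end of the path, before any bond has started to change, the whole step can be read from its drawing: `CCO[C:6]1=[CH:3][C@@H:5]2O[C@H:8]1[CH:9]=[CH:1]2>>CCO[C:6]#[CH:3].o1[cH:5][cH:1][cH:9][cH:8]1`. The step drawn here, read from left to right, is a retro-Diels-Alder loss of an alkyne from a 7-oxanorbornadiene to a furan.

The left side is a single bicyclic molecule. C5 and C8 are its two bridgeheads, each carrying one hydrogen, and one oxygen atom spans them as a one-atom bridge. Two two-carbon bridges connect the same bridgeheads: C3 and C6 on one side, joined by a double bond, and C1 and C9 on the other, also joined by a double bond. C5 is bonded to C3 and C1, and C8 to C6 and C9. The six carbons of the bicycle make a six-membered ring, and the oxygen closes two five-membered rings with them.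

The two alkene bridges differ in what they carry. C1 and C9 each hold one hydrogen. C3 holds one hydrogen as well, whereas C6 holds an ethoxy group, attached through its oxygen, and no hydrogen. The ethoxy group therefore stands directly on C6 and next to the bridgehead C8.

Two bonds break in the step: C5-C3 and C8-C6. Both are single bonds between a bridgehead and the substituted bridge. No bond forms between atoms that were apart, and the bridging oxygen keeps its bonds to C5 and C8. The remaining changes are changes of bond order among atoms already joined. C6-C3, drawn double in the bicycle, is the triple bond of the alkyne on the right, `[CH:3]#[C:6]OCC`, which carries the ethoxy group on C6 and its hydrogen on C3. In the other fragment, C5-C1 rises to a double bond, C9-C8 rises to a double bond, and C1-C9 drops to a single bond. C5, C1, C9, C8 and the oxygen are then the five ring atoms of the furan, `c1ccoc1`, whose four carbons bear hydrogens alone. The two breaking bonds differ, as drawn, in the carbon they leave on the alkyne: C6 with its ethoxy group, C3 with its hydrogen.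

Counted from the minimum at the reactant end of the path, the energies are electronic, at B3LYP-D3(BJ)/def2-SVP in the gas phase; how far a bond has come is measured by the share made of its change in Wiberg bond order from end to end of the path. 41.7 kcal/mol up to the saddle point, +14.2 kcal/mol from end to end of the path. The saddle point has C5-C3 at 2.28 Å (bond order 0.34) and C8-C6 at 2.07 Å (bond order 0.39). On the mean the two breaking bonds have come 62% of their way at the saddle point; the 90 steps of its class computed alike show a median of 60%, eight of ten between 59% and 62%: this step lies at the upper edge of that span, within a point of its end. Halved at the median of their reaction energies, +11.2 kcal/mol, these steps show a median of 60% at the saddle points of the less uphill half and of 61% in the other half: within a point of each other: in this class the two halves do not part; this step is of the more uphill half. Its class beside two others computed alike, in the order of their median reaction energies; each gives that median and the median of how far the bonds have come at the saddle points: 158 steps of the kind a 1,3-dipolar cycloaddition of an azimine to an alkyne: -51.5 kcal/mol, 30%; 37 steps of the kind a transfer of two hydrogens from formic acid to an imine, drawn as one step: -17.3 kcal/mol, 50%; this step's own class, 90 steps: +11.2 kcal/mol, 60%. In this step's class the bonds have come within 2 points of the class's median in eight of ten or more of the steps: so much to allow for on a next step of the class.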